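Study note on one ring closure. The forecaster could see the structures, the bonds that change and what was asked; it could see no number of the calculation. The step as drawn: `c1ccc(CCCC[N:8](CCC[CH2:3][Br:2])[C@@H]2Cc3ccccc3[C@@H](c3ccccc3)C2)cc1>>[Br-:2].c1ccc(CCCC[N+:8]2([C@@H]3Cc4ccccc4[C@@H](c4ccccc4)C3)CCC[CH2:3]2)cc1`. The step is a ring closure in which an amine expels bromide from its own chain. Reading the drawing: N8 carries three carbon substituents, and one of them is a chain of four carbons whose far end, C3, bears Br2. C3-N8 forms and Br2-C3 breaks. The cation on the product side holds a five-membered ring with a positive nitrogen, and bromide stands apart as the anion.

The forecaster reasoned that N8 would attack C3 from the back. In the gas phase separating charge should be costly, so the forecaster expected the transition state to depend on attraction between the developing ammonium centre and the departing bromide. The forecaster thought the tether would keep the nitrogen-carbon-bromine angle short of linear. It assumed that the ring carbon on N8 would raise the barrier slightly. Against that, it reasoned that the nitrogen would be a good donor and that bromide would be a good leaving group. It judged that the large groups on N8 would help to stabilise the positive charge. The forecaster expected a fairly late transition state. The forecaster reasoned that the carbon-bromine bond should be strongly stretched there and that the new carbon-nitrogen bond should be clearly advanced, though longer than in the product. From these points the forecaster inferred one value for the barrier and one for each changing bond at the transition state.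

Structures and energies rest on the neural network potential OrbMol v2. The scale is gas-phase electronic energy, from the minimum on the reactant side. The closure comes out with a barrier of 23.2 kcal/mol. The blind forecast of 20.5 kcal/mol for the barrier lies 2.7 kcal/mol under the calculated value. Next comes a reaction energy of -0.2 kcal/mol from one end of the path to the other, with the products still together as an ion pair. The path began from one starting conformer.

Now the two bonds at the transition state. The Wiberg bond orders were computed with GFN2-xTB. The calculation assigns a bond order of 0.31 for C3-N8 at the transition state and a bond order of 0.56 for Br2-C3. These bond orders put the transition state earlier than the forecaster expected. Then the lengths, with the leaving bromide taken up here: the optimised structures have Br2-C3 at 1.96 Å in the path's first minimum and Br2-C3 at 2.50 Å at the saddle. The forecast of 2.55 Å for Br2-C3 is 0.05 Å longer than the calculated value. On the side of the new bond, the product has C3-N8 measuring 1.53 Å at the path's end, and the saddle point has C3-N8 measuring 2.09 Å at the transition state. The guess of 2.05 Å for C3-N8 is 0.04 Å shorter than the calculated value. The potential imitates ωB97M-V in def2-TZVPD.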